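`c1ccc(-[n:1]2[n:6][n:9][c:8](-c3ccoc3)[n:2]2)cc1`

The bonds at issue are C8-N9 and N1-N6, in the reaction as drawn: `c1ccc(-[n:1]2[n:6][n:9][c:8](-c3ccoc3)[n:2]2)cc1>>c1ccc([N-:1][N+:2]#[C:8]c2ccoc2)cc1.[N:6]#[N:9]`. The step drawn here, read from left to right, is a loss of dinitrogen from a 2-substituted tetrazole to a nitrile imine. The left side is a single molecule, built on a five-membered ring of four nitrogen atoms and one carbon atom, and that ring bears two substituents. A phenyl group sits on N1, the ring nitrogen lying between N6 and N2. A furan ring sits on C8, the only carbon of the five-membered ring, and is joined there through a furan carbon that is not adjacent to the furan oxygen. The right side holds two molecules. One is dinitrogen, made up of N6 and N9, with N6-N9 drawn as a triple bond. The other is the nitrile imine, an open chain of the three atoms N1, N2 and C8, with the phenyl group at its N1 end and the furan ring at its C8 end. C8-N2 is drawn there as a triple bond. Each of the two bonds that break joins an atom of the dinitrogen to an atom of that chain: N9 to C8, and N6 to N1. The drawing shows no new bond between atoms that are unbonded on the left side. The left side carries no formal charge, whereas the nitrile imine is drawn with a formal positive charge on N2 and a formal negative charge on N1.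

A reaction energy here is the product side's energy less the reactant side's, taken between the separate, relaxed molecules of the two sides; the class is one in which one molecule becomes two; geometries, harmonic frequencies and energies are all computed at B3LYP-D3(BJ)/def2-SVP in the gas phase. This step's reaction energy is 21.2 kcal/mol in electronic energy and 16.2 kcal/mol with zero-point energy: a correction of -5.0 kcal/mol. Zero-point energy is what vibrations hold even at absolute zero; where one molecule splits, some of its vibrations turn into translation and rotation of the two parts, which takes from the product side's zero-point energy. Across all classes, over 8,144 computed steps in which one molecule becomes two (none larger than 24 non-hydrogen atoms), the corrections have their median at -3.8 kcal/mol; -5.0 kcal/mol to -2.4 kcal/mol holds four in five; without a class to go by, the estimate is the electronic reaction energy less 3.8 kcal/mol, give or take 1.4 kcal/mol. Within the class, over 274 counted steps, the correction has its median at -5.2 kcal/mol; -5.4 kcal/mol to -4.8 kcal/mol holds four of five; the step told here stands inside that range. To estimate the reaction energy with zero-point energy of a further step of this class, take 5.2 kcal/mol off its electronic reaction energy and allow 0.4 kcal/mol, as far as that range reaches from the median; such a margin covers the correction alone and says nothing of how accurate either reaction energy is. On this step, by the count of molecules alone, 21.2 kcal/mol less 3.8 kcal/mol gives 17.4 kcal/mol, 1.2 kcal/mol from the computed 16.2 kcal/mol: inside the count's margin of 1.4 kcal/mol. With the class known, 21.2 kcal/mol less 5.2 kcal/mol comes to 16.0 kcal/mol, which leaves 0.2 kcal/mol to the computed 16.2 kcal/mol, inside the class's margin of 0.4 kcal/mol; the nearer estimate is the class's.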